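`Cl[C:6]#[N+:7][N-:4]c1ccccc1.c1ccc([C:3]#[CH:2])nc1>>Cl[c:6]1[n:7][n:4](-c2ccccc2)[cH:2][c:3]1-c1ccccn1`

`Cl[C:6]#[N+:7][N-:4]c1ccccc1.COB(OC)[C:3]#[CH:2]>>COB(OC)[c:3]1[c:6](Cl)[n:7][n:4](-c2ccccc2)[cH:2]1`

Taken from left to right as drawn, the one reaction is a 1,3-dipolar cycloaddition of a nitrile imine to an alkyne and so is the other.

Same in both: the nitrile imine on the left-hand side. In it, C6 bears a chlorine and is triple-bonded to N7, N7 is bonded to N4, and N4 bears a phenyl group, with a formal plus on N7 and a formal minus on N4. Its partner in each member is a terminal alkyne, C3 triple-bonded to C2, with a hydrogen on C2. So the left-hand side is two separate molecules. The right-hand side is one molecule, built around a five-membered ring of C6, N7, N4, C2 and C3.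

Two bonds form, the same two in both members: C6-C3 and N4-C2. These close the ring. No link between two atoms is gone from the drawing, but C6-N7 and C3-C2, triple bonds on the left-hand side, are ring bonds on the right-hand side. The formal charges on N7 and N4 are absent there too.

The one changed group sits on C3. In the 2-pyridyl member it is a pyridine ring, attached through the ring carbon next to the ring nitrogen. In the dimethoxyboryl member it is a boron bearing two methoxy groups, attached through the boron. On the left-hand side, C3 is the alkyne carbon without hydrogen; on the right-hand side, it is the ring carbon between C6 and C2. On both sides the group stands directly on an atom whose bonds change.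

Which member has the lower, that is the more negative, reaction energy is said only for differences above 1.0 kcal/mol; right-hand side less left-hand side, taken between the separate, relaxed molecules of the two sides: that is either member's reaction energy; in the solvent model no structure is relaxed again: reactants and products stand as optimised in the gas phase; the four reaction energies are electronic energies, computed at B3LYP-D3(BJ)/def2-SVP.

Taken in the gas phase, the reaction energy is -117.7 kcal/mol in the 2-pyridyl member's case and -110.7 kcal/mol in the dimethoxyboryl member's: a difference of 7.0 kcal/mol, and the 2-pyridyl member lies lower.

In a conductor-like polarizable continuum model of acetonitrile, -114.9 kcal/mol is computed as the reaction energy of the 2-pyridyl member, -109.3 kcal/mol as that of the dimethoxyboryl member, so that the 2-pyridyl member lies 5.6 kcal/mol lower.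

The difference, the dimethoxyboryl member's reaction energy less the 2-pyridyl member's, is itself a reaction energy: that of a formal exchange, the dimethoxyboryl member's reaction run forwards and the 2-pyridyl member's run backwards.

The 2-pyridyl member's reaction energy shifts by +2.8 kcal/mol between the gas phase and the conductor-like model of acetonitrile; the dimethoxyboryl member's shifts by +1.4 kcal/mol; the difference between the two changes by 1.4 kcal/mol, from +7.0 kcal/mol to +5.6 kcal/mol.

The count for this class covers 114 pairs built from 136 reactions: one reaction energy shifts by 1.3 kcal/mol and a pair's difference by 0.6 kcal/mol (median sizes); in eight pairs out of ten the difference changes by 1.2 kcal/mol at most; a lower member is named in the gas phase in 87 pairs; in the conductor-like model of acetonitrile that member stays lower in 80, gives way in none, and the call is too close in 7; that count includes this pair.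

If the pair is a new one of this class, take the difference as it stands in the gas phase and use that value in the conductor-like model of acetonitrile: eight pairs out of ten stay within 1.2 kcal/mol; in 80 of the 87 ranked pairs the lower member stays the same; the 0.6 kcal/mol of a difference compares with 1.3 kcal/mol for a reaction energy on its own: at least double; the accuracy of the continuum model is not what these counts test.

This pair's own difference changes by 1.4 kcal/mol between the two settings, outside the rule's 1.2 kcal/mol; in the gas phase as in the conductor-like model of acetonitrile, the lower reaction energy belongs to the 2-pyridyl member.

How often such an estimate holds was counted on some computed cases of the class; for further cases it may hold less often.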